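What sits around the nitrogen in `CO[CH:8]1[CH2:9][N:7]([CH3:11])[CH2:6]1`? The drawing shows a four-membered ring of one nitrogen and three carbons. N7 carries a methyl group, whose carbon is C11, and H11 is one of its hydrogens. The ring carbons C6 and C9 are both bonded to N7, and each holds two hydrogens, among them H6 on C6 and H9 on C9. The fourth ring atom, C8, is bonded to C6 and C9, and it carries a methoxy group and one hydrogen, H8.

Which bonds change? This one reactant has four channels. Channels 1 and 2 each put a hydrogen on N7, while channels 3 and 4 each pair two hydrogens.

Channel 1 is drawn as `COC1C[N:7]([CH3:11])C1>>COC1C[NH+:7]([CH2-:11])C1`. Here C11-H11 breaks and N7-H11 forms, and the product has a positive charge on N7 and a negative charge on C11.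

Channel 4 is drawn as `COC1[CH2:9][N:7](C)[CH2:6]1>>COC1[CH-:9][N+:7](C)=[CH:6]1.[H][H]`. Here C9-H9 and C6-H6 break, H9-H6 forms, and N7-C6 rises to a double bond. The product has a negative charge on C9.

Channel 3 is drawn as `COC1C[N:7]([CH3:11])[CH2:9]1>>CO[C@@H]1C[N+:7]([CH2-:11])=[CH:9]1.[H][H]`. Here C11-H11 and C9-H9 break, H9-H11 forms, and C9-N7 rises to a double bond. The product has a negative charge on C11.

Channel 2 is drawn as `CO[CH:8]1C[N:7](C)C1>>CO[C-:8]1C[NH+:7](C)C1`. Here C8-H8 breaks and N7-H8 forms, and the product has a negative charge on C8 and a positive charge on N7.

How would the barriers rank, judging from these drawings alone? The forecaster expected that channel 1 would have the lowest barrier, since its methyl carbon would rotate freely and its product would be the least burdened of the four. The forecaster thought that channel 2 would lie above it, since a transfer across the small ring would be awkward and an oxygen lone pair would repel the charge at C8. The forecaster reasoned that channels 3 and 4 would lie above both, since a double bond inside the small ring would be a heavy burden on top of the charges. The forecaster judged that channel 4 would be the highest, since both its hydrogens would be locked on ring carbons; the forecaster reasoned that the flexible methyl group of channel 3 would let its two hydrogens approach each other more easily.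

The level is ωB97X-D3/def2-TZVP in the gas phase and the energies are given in electronic energy, unless something else is named; a barrier is counted from the reactant as the data set optimised it. The energies at ωB97X-D3/def2-TZVP are those of the data set of Grambow, Pattanaik and Green; the set checked for each saddle point that the motion of the imaginary mode fits the bonds that change and reports no path followed down from any of them; bond orders, charges and any energy named at B3LYP-D3(BJ)/def2-SVP are ours, on the data set's geometries. On the four barriers, the blind forecast that the barriers would rise in the order channel 1, channel 2, channel 3 and channel 4 does not hold: in rising order of the barrier in electronic energy at ωB97X-D3/def2-TZVP in the gas phase (above the reactant as the data set optimised it): channel 3, 75.9 kcal/mol; channel 2, 79.7 kcal/mol; channel 1, 83.2 kcal/mol, and channel 4, 83.7 kcal/mol, about the same.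

What does each saddle point look like? Bond orders are Wiberg bond orders in the IAO basis, at B3LYP-D3(BJ)/def2-SVP on the data set's geometries.

For channel 1, on its two changing bonds: N7-H11 has made 57% of its change in bond order at the transition state of channel 1, and C11-H11 has made 62% of its change in bond order. On average the two forming and breaking bonds stand at 60% of their change in bond order.

Channel 4 has three bonds to look at: H9-H6 has made 68% of its change in bond order at the transition state of channel 4, C9-H9 has made 73% of its change in bond order, and C6-H6 has made 72% of its change in bond order. H9-H6, C9-H9 and C6-H6 are about equally far along at the transition state of channel 4, and on average the three forming and breaking bonds stand at 71% of their change in bond order at the transition state of channel 4.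

In channel 3 the reacting atoms of the transition state form a ring of five atoms. On its three bonds: H9-H11 has made 62% of its change in bond order at the transition state of channel 3, C11-H11 has made 67% of its change in bond order, and C9-H9 has made 66% of its change in bond order. At the transition state of channel 3, H9-H11, C11-H11 and C9-H9 are about equally far along, and on average the three forming and breaking bonds stand at 65% of their change in bond order at the transition state of channel 3.

Channel 2 again has two bonds to look at: N7-H8 has made 58% of its change in bond order at the transition state of channel 2, and C8-H8 has made 64% of its change in bond order. On average the two forming and breaking bonds stand at 61% of their change in bond order.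

What can be said of the four barriers side by side? The four channels show a range of 7.8 kcal/mol between the smallest and the largest value of the barrier in electronic energy at ωB97X-D3/def2-TZVP in the gas phase (above the reactant as the data set optimised it) in the series. Between channels 2 and 3, the barrier in electronic energy at ωB97X-D3/def2-TZVP in the gas phase (above the reactant as the data set optimised it) of channel 3 lies 3.8 kcal/mol below that of channel 2. No winner is named among these channels: the data set holds further channels from this reactant that are not told here.

How high do the product sides stand? In rising order of the reaction energy in electronic energy at ωB97X-D3/def2-TZVP in the gas phase (between the two sides as the data set optimised them): channel 1, 60.1 kcal/mol, and channel 3, 60.5 kcal/mol, about the same; channel 2, 68.9 kcal/mol; channel 4, 77.4 kcal/mol.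

Where does each saddle point stand between the two sides, and how evenly have its bonds changed? The transition state of channel 1 is central, and it shows a synchronicity of 0.96 at the transition state of channel 1. The transition state of channel 4 is late, with a synchronicity of 0.98 at the transition state of channel 4. The transition state of channel 3 is late, and the calculation gives a synchronicity of 0.98 at the transition state of channel 3. The transition state of channel 2 is late, and it comes with a synchronicity of 0.95 at the transition state of channel 2.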